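`O=[C:4](O)[CH2:5][N:1]=[O:6]`

C4-N1 has to form and C5-C4 has to break. That is the core of it. I start from `O=NCC(=O)O` and I want `C=[N+]([O-])C(=O)O`.

Let me place the labels. In `O=[C:4](O)[CH2:5][N:1]=[O:6]` the carboxyl carbon C4 hangs on the methylene carbon C5, and C5 carries the nitroso nitrogen N1, which is double-bonded to O6. In `O=[C:4](O)[N+:1]([O-:6])=[CH2:5]` the carboxyl group sits on N1. So the acid group shifts from carbon to the neighbouring nitrogen.

What else changes in the drawing? C5-N1 rises to a double bond. N1-O6 drops to a single bond. N1 ends with a formal positive charge and O6 with a formal negative one. C5 ends as a terminal methylene.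

Now the saddle point. C4, C5 and N1 make a three-membered ring of reacting atoms there. N1-O6 lies outside that ring. I commit to that shape and move on.

How high is the barrier for this shift? And how does the number differ from one level to the next? I need a convention before any energy: barriers are counted from the minimum at the reactant end of the path; unless something else is named they are given in electronic energy, in the gas phase, at B3LYP-D3(BJ)/def2-SVP.

The saddle point and the minima on both sides were optimised once, at B3LYP-D3(BJ)/def2-SVP; every other level is a single point on those structures. With that settled, on the geometries optimised at B3LYP-D3(BJ)/def2-SVP, the saddle point's and those of the minima on both sides, the barrier in electronic energy above the minimum at the reactant end of the path in the gas phase comes to 45.9 kcal/mol at B3LYP-D3(BJ)/def2-SVP, 46.0 kcal/mol at B3LYP/def2-SVP, 48.1 kcal/mol at M06-2X/def2-TZVP and 49.3 kcal/mol at ωB97M-V/def2-TZVP.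

Where does the product end lie? At the geometry's own level the calculation finds a reaction energy of 4.7 kcal/mol in electronic energy between the minima at the two ends of the path at B3LYP-D3(BJ)/def2-SVP in the gas phase.

Now I go through the other levels by name. I begin with the one that keeps the basis set: set against B3LYP-D3(BJ)/def2-SVP, B3LYP/def2-SVP//B3LYP-D3(BJ)/def2-SVP moves the barrier, counted from the minimum at the reactant end of the path, by 0.1 kcal/mol, which counts as about the same, both in electronic energy in the gas phase. Its product end shows a reaction energy of 4.9 kcal/mol in electronic energy between the minima at the two ends of the path at B3LYP/def2-SVP//B3LYP-D3(BJ)/def2-SVP in the gas phase.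

Next level: set against B3LYP-D3(BJ)/def2-SVP, M06-2X/def2-TZVP//B3LYP-D3(BJ)/def2-SVP raises the barrier, counted from the minimum at the reactant end of the path, by 2.2 kcal/mol, both in electronic energy in the gas phase. For the product end I get a reaction energy of 7.4 kcal/mol in electronic energy between the minima at the two ends of the path at M06-2X/def2-TZVP//B3LYP-D3(BJ)/def2-SVP in the gas phase.

One level remains, and for the product end it yields a reaction energy of 9.2 kcal/mol in electronic energy between the minima at the two ends of the path at ωB97M-V/def2-TZVP//B3LYP-D3(BJ)/def2-SVP in the gas phase. As for its barrier, set against B3LYP-D3(BJ)/def2-SVP, ωB97M-V/def2-TZVP//B3LYP-D3(BJ)/def2-SVP raises the barrier, counted from the minimum at the reactant end of the path, by 3.4 kcal/mol, both in electronic energy in the gas phase.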